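The question is which bonds have to change in `O=[c:7]1[o:3][n:8][c:5]([CH2:4]c2ccc(-c3ccc(Br)cc3)cc2)[o:9]1>>O=[C:7]=[O:3].Brc1ccc(-c2ccc([CH2:4][N:8]=[C:5]=[O:9])cc2)cc1`, and how high the barrier of this step is.

C4-N8 has to form, while C4-C5, N8-O3 and C7-O9 have to break; C5-O9 rises to a double bond, and O3-C7 rises to a double bond. That makes one bond formed and three broken.

The reactant is a five-membered ring, read around as C7, O3, N8, C5 and O9. C7 is the carbonyl carbon of the ring and carries an oxygen outside it. O3 joins C7 to N8, and O9 joins C7 to C5. C5 carries the methylene carbon C4, and C4 carries a biphenyl group with a bromine on its outer ring. The carbon-nitrogen double bond of the ring is drawn in the reactant and again in the isocyanate product.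

The unit of C7, O3 and the outer oxygen is tied to the rest of the ring by two bonds, N8-O3 and C7-O9. Both break, so this unit leaves as carbon dioxide, and O3-C7 rises to a double bond in it. That takes O3 away from N8 and O9 away from C7. The drawn product has C4 on N8: C4-C5 breaks and C4-N8 forms, so the methylene carbon changes its partner from C5 to N8, with the biphenyl group still attached to it. O9 is then bound to C5 alone, and C5-O9 rises to a double bond, which gives the isocyanate chain of N8, C5 and O9. This is bookkeeping of the drawn connections, and all of it belongs to the same step, which runs from the ring to the two products. The remaining question is the height of the barrier.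

No structure was relaxed in a solvent: each number there rests on single points at the gas-phase geometries and is set against the gas phase; energies are electronic, at B3LYP-D3(BJ)/def2-SVP, the barrier counted from the minimum at the reactant end of the path; 0.5 kcal/mol or less counts as about the same.

The calculation gives a barrier of 37.1 kcal/mol in the gas phase.

The outer oxygen on C7 stays bound to C7 and becomes the second oxygen of carbon dioxide.

In acetonitrile the conductor-like model raises the barrier by 1.2 kcal/mol and SMD raises it by 1.4 kcal/mol.

In toluene the conductor-like model raises the barrier by 0.6 kcal/mol and SMD raises it by 0.8 kcal/mol.

In the conductor-like model the barrier comes out 0.6 kcal/mol higher in acetonitrile than in toluene.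

Charges are IAO charges.

The labelled atoms are the methylene carbon C4 and the ring atoms C5, N8, O3, C7 and O9; at them C4-N8 forms, C4-C5, N8-O3 and C7-O9 break, and C5-O9 and O3-C7 each rise to a double bond.

The labelled atoms bear 0.34 e more charge, whatever its sign, at the transition state than at the reactant end of the path.

Take 100 steps computed alike whose labelled atoms bear over 0.10 e more charge, signs aside, at the transition state: acetonitrile in the conductor-like model lowers the barrier in 64 of them, leaves it about the same in 20 and raises it in 16; this step is among the 16 with the higher barrier; in SMD acetonitrile raises this step's barrier.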